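The reacting atoms lie in two groups, a ring nitrogen with nothing attached beyond its ring neighbours and a peroxy acid group on a carbonyl carbon: `c1cc[n:8]cc1.Clc1ccc([C:5](=[O:6])[O:2][OH:3])cc1>>c1cc[n+:8]([O-:3])cc1.Clc1ccc([C:5]([OH:6])=[O:2])cc1`. As drawn, from left to right, this step is an oxidation of a pyridine at nitrogen to its N-oxide by a peracid.

The pyridine is a six-membered ring of five carbons and one nitrogen, N8. N8 carries no substituent and no hydrogen, and its two ring neighbours are carbons that each bear one hydrogen. The peracid has a benzene ring with a chlorine on one carbon and C5 on the carbon opposite. C5 has three partners: that ring carbon, O6 by a double bond and O2 by a single bond. O2 is joined by a single bond to O3, and O3 ends the chain with H3. Two molecules stand on the product side. In one, the pyridine ring bears O3 on N8, with a formal positive charge on N8 and a formal negative charge on O3. The other is a carboxylic acid, in which O6 holds the former H3 on C5. Two bonds are new: N8-O3 forms, and H3-O6 forms. Two are gone: O3-H3 breaks, and O3-O2 breaks. O3 passes from O2 to N8, and H3 passes from O3 to O6. At C5, O2-C5 rises to a double bond and C5-O6 drops to a single bond.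

The geometries come from B3LYP-D3(BJ)/def2-SVP and stay the same at both levels; the energies are electronic, in the gas phase; each reaction energy is taken between the separate, relaxed molecules of the two sides. The reaction energy of this step is -26.9 kcal/mol at B3LYP-D3(BJ)/def2-SVP, -22.8 kcal/mol at ωB97M-V/def2-TZVP: the reaction energy shifts by +4.1 kcal/mol. For this class (58 counted steps), the same change of level shifts the reaction energy by +4.1 kcal/mol in the median, by +3.8 kcal/mol to +5.0 kcal/mol in eight of ten; among those counted, this step lies inside that span. With a further step of this class in hand, the class's rule gives that step's reaction energy at ωB97M-V/def2-TZVP as the one at B3LYP-D3(BJ)/def2-SVP plus 4.1 kcal/mol, give or take 0.9 kcal/mol, as far as that span reaches from the median; such a margin covers the move from one level to the other and says nothing of the error left at the second. Worked on this step, -26.9 kcal/mol plus 4.1 kcal/mol makes -22.8 kcal/mol: the value at ωB97M-V/def2-TZVP, to the tenth.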